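Student: When `CC(C)/[CH:2]=[S+:5]/[O-:7].C/[CH:6]=[CH:4]\C=O>>CC(C)[C@@H:2]1[S:5][O:7][C@@H:4](C=O)[C@H:6]1C` runs, how high is the barrier and what does the transition state look like?

Tutor: On seeing the structures, the forecaster pictured C2, S5 and O7 as a three-atom unit adding across the double bond between C4 and C6. Let us take that picture slowly, and begin with the names. The step drawn here, read from left to right, is a 1,3-dipolar cycloaddition of a sulfine (a thiocarbonyl oxide) to an alkene. Partner A is `CC(C)/[CH:2]=[S+:5]/[O-:7]`, which bears C2, S5 and O7, and partner B is `C/[CH:6]=[CH:4]\C=O`, which bears C4 and C6.

Now read the drawing itself. C2 carries the isopropyl group and a hydrogen, and a double bond joins it to S5. S5 carries O7, and the drawing gives S5 a positive and O7 a negative formal charge. In partner B a double bond joins C4 and C6. C4 carries the aldehyde group, and C6 carries a methyl group. In the product, C2, S5, O7, C4 and C6 make a ring of five atoms. The new bonds are C2-C6 and O7-C4.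

Next comes the reasoning that started from these structures alone. The forecaster reasoned that the aldehyde group would withdraw electron density from the double bond of partner B. It reasoned that this would make C6 the electrophilic end. The forecaster judged C2 to be the more nucleophilic end of the three-atom unit. From this it expected C2-C6 to be well advanced at the transition state. It expected O7-C4 to lag well behind. The forecaster argued that O7 would be bonding to a carbon that was not the natural electrophilic site. The forecaster guessed a length for each of these two bonds, with O7-C4 the longer of the pair.

The height of the barrier came from other considerations. The forecaster thought that the methyl group on C6 and the isopropyl group on C2 would add resistance to the C2-C6 contact. It assumed that some binding in the complex of the two partners would have to be given up first. From these points the forecaster guessed a figure for the barrier above that complex. The forecaster pictured one bond well formed and the other still long. It concluded that the transition state would be central, roughly midway along the path.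

Now to the calculation, and to the geometry first. The saddle point has a single imaginary frequency of 403i cm-1. Of the stretching of the two forming bonds in the imaginary mode, C2-C6 makes up 73%.

Take the carbon-carbon contact. The optimised structure has a C2-C6 distance of 2.06 Å at the transition state. The forecast of 2.20 Å for C2-C6 is 0.14 Å longer than the calculated value and counts as a hit.

Turn to the carbon-oxygen contact, where the same structure shows an O7-C4 distance of 2.26 Å. The forecast of 2.50 Å for O7-C4 is 0.24 Å longer than the calculated value.

Where do these two bonds end up? Their final values are a C2-C6 distance of 1.55 Å at the product end of the path and an O7-C4 distance of 1.42 Å.

How far have the bonds come at the saddle point? By bond order is meant the Wiberg bond order in the IAO basis, by charge the IAO charge, at B3LYP-D3(BJ)/def2-SVP. Among the forming bonds we find C2-C6 with a bond order of 0.49 at the transition state and O7-C4 with a bond order of 0.29. The bonds already present in the partners show C2-S5 with a bond order of 1.24, C6-C4 with a bond order of 1.39 and S5-O7 with a bond order of 1.17. Put as progress, C2-C6 has covered 50% of the way to its product bond order, and O7-C4 has covered 30% of the way to its product bond order. On average the two forming bonds stand at 40% of their change in bond order. On the place of the saddle point along the path, the blind forecast that the transition state would be central does not hold: the saddle point is early.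

How much charge has crossed between the partners at that point? Partner A has taken up 0.03 e of charge at the transition state, and partner B has given up 0.03 e of charge at the transition state. Across the frontier orbitals the calculation has a gap of 4.8 eV from the HOMO of partner A to the LUMO of partner B at B3LYP-D3(BJ)/def2-SVP and a gap of 5.0 eV from the HOMO of partner B to the LUMO of partner A at B3LYP-D3(BJ)/def2-SVP.

That leaves your question about the height of the step. Barriers are counted from the complex of the two partners; unless something else is named they are given in electronic energy, in the gas phase, at ωB97M-V/def2-TZVP//B3LYP-D3(BJ)/def2-SVP. Begin with the cost of reshaping each molecule. Partner A needs 16.1 kcal/mol of electronic energy to distort partner A into its transition-state shape at B3LYP-D3(BJ)/def2-SVP in the gas phase. Partner B needs 11.7 kcal/mol of electronic energy to distort partner B into its transition-state shape at B3LYP-D3(BJ)/def2-SVP in the gas phase. Set against these costs stands an electronic interaction energy of -19.3 kcal/mol between the two distorted partners at the transition state at B3LYP-D3(BJ)/def2-SVP in the gas phase. The path as a whole has a reaction energy in electronic energy between the minima at the two ends of the path at ωB97M-V/def2-TZVP//B3LYP-D3(BJ)/def2-SVP in the gas phase that comes to -26.9 kcal/mol.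

Two barriers remain to be named. From the other starting point there is an 8.6 kcal/mol barrier in electronic energy above the separated molecules at B3LYP-D3(BJ)/def2-SVP in the gas phase. The one you asked about is a 26.6 kcal/mol barrier in electronic energy above the complex of the two partners at ωB97M-V/def2-TZVP//B3LYP-D3(BJ)/def2-SVP in the gas phase. The blind forecast of 18.0 kcal/mol for the barrier in electronic energy above the complex of the two partners at ωB97M-V/def2-TZVP//B3LYP-D3(BJ)/def2-SVP in the gas phase lies 8.6 kcal/mol under the calculated value.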